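`C[N:8]([SiH3:9])[C:3](c1ccc(F)cc1)=[O:7]`

Notes to self on this step. N8 carries a methyl group and the silyl group with Si9, and it is joined to C3. C3 carries the para-fluorophenyl ring and a double bond to O7. O7 bears no other group on the left; on the right it carries Si9. Reaction as drawn: `C[N:8]([SiH3:9])[C:3](c1ccc(F)cc1)=[O:7]>>C/[N:8]=[C:3](\c1ccc(F)cc1)[O:7][SiH3:9]`. Nothing leaves and nothing enters: the same atoms stand on both sides. Si9-O7 forms and Si9-N8 breaks. N8-C3 rises to a double bond, and C3-O7 drops to a single bond. The step drawn here, read from left to right, is a 1,3-shift of a silyl group from nitrogen to oxygen.

Now what one could say from the structures alone, going by the forecaster. The forecaster reasoned that O7 would be a ready nucleophile toward silicon. The forecaster reasoned that silicon can expand its coordination, so Si9-O7 should change before Si9-N8. Silicon should pass through a pentacoordinate arrangement on the way. Both bonds were still expected to change in a single concerted passage over one saddle point, with no intermediate. The forecaster judged that silicon would bridge N8 and O7 at that saddle point. The forecaster argued that distorting silicon should carry a cost. Against that, the pull of oxygen on silicon should keep the barrier in check. The forecaster concluded that the transition state should sit midway between the two ends.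

Now the path itself, under two conventions for these notes: the level is B3LYP-D3(BJ)/def2-SVP in the gas phase and the energies are given in electronic energy, unless something else is named; a barrier is counted from the minimum at the reactant end of the path. By bond order is meant the Wiberg bond order in the IAO basis, by charge the IAO charge.

Take Si9 and its distances to O7 and N8. In the calculation, 25% into the stretch of the path in which the bonds change, the electronic energy at B3LYP-D3(BJ)/def2-SVP in the gas phase stands at 5.5 kcal/mol above the minimum at the reactant end of the path; Si9-O7 is 2.12 Å long (bond order 0.24), Si9-N8 is 1.87 Å long (0.69).

Where does the transition state lie? The transition state comes at 48% of the stretch of the path in which the bonds change. How far have the two bonds got by then? The blind forecast that the transition state would be central holds: the two forming and breaking bonds have made 53% of their change in bond order at the transition state, on average: by that measure (under 40% early, over 60% late) it is central; where it lies on the way, in per cent of the stretch, is another measure. Next, the shape of the path. The blind forecast that the path would run in one stage holds: the path runs in one stage.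

How high is the saddle point? The calculation gives a 9.8 kcal/mol barrier in electronic energy above the minimum at the reactant end of the path at ωB97M-V/def2-TZVP//B3LYP-D3(BJ)/def2-SVP in the gas phase. For the path's own barrier, the figure is an 11.5 kcal/mol barrier in electronic energy above the minimum at the reactant end of the path at B3LYP-D3(BJ)/def2-SVP in the gas phase. The blind forecast of 24.0 kcal/mol for the barrier in electronic energy above the minimum at the reactant end of the path at B3LYP-D3(BJ)/def2-SVP in the gas phase came out 12.5 kcal/mol too high.

Do Si9-O7 and Si9-N8 change together or one after the other? The blind forecast that Si9-O7 would change before Si9-N8 along the path has the numbers leaning for it: they put Si9-O7 ahead, though not by enough on every measure for a firm call. Per bond, Si9-O7 is half changed at 42% of the stretch of the path in which the bonds change, and Si9-N8 is half changed at 51% of that stretch.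

Past the saddle point, look again at Si9: 76% into the stretch of the path in which the bonds change, the electronic energy at B3LYP-D3(BJ)/def2-SVP in the gas phase stands at 8.1 kcal/mol above the minimum at the reactant end of the path; Si9-O7 is 1.78 Å long (bond order 0.64), Si9-N8 is 2.27 Å long (0.25). At 76% of that stretch the path is not yet at its end: the energy there lies 3.4 kcal/mol above the minimum at the product end of the path. Last comes a reaction energy in electronic energy between the minima at the two ends of the path at B3LYP-D3(BJ)/def2-SVP in the gas phase that comes to 4.7 kcal/mol.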